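The ring of atoms in which the bonds change is read from the reaction as drawn: `COC(=O)[N:3]=[N+:7]=[N-:6].CCC/[CH:2]=[CH:4]/C>>CCC[C@@H:2]1[N:3](C(=O)OC)[N:7]=[N:6][C@H:4]1C`. At the saddle point the reacting atoms N3, N7, N6, C4 and C2 form a ring of five atoms. As drawn, from left to right, this step is a 1,3-dipolar cycloaddition of an azide to an alkene. The azide `COC(=O)[N:3]=[N+:7]=[N-:6]` brings a chain of three nitrogens, N3, N7 and N6, with a methoxycarbonyl group on N3, a formal positive charge on the inner atom N7 and a formal negative charge on the end atom N6. The alkene `C/[CH:4]=[CH:2]/CCC` brings the double bond C2-C4, with a propyl chain on C2 and a methyl group on C4. Two bonds form: N3-C2 closes one side of the new ring, and N6-C4 closes the other. N3-N7 drops to a single bond, and C2-C4 drops to a single bond. N7-N6 is drawn double on both sides. The product `CCC[C@H:2]1[C@H:4](C)[N:6]=[N:7][N:3]1C(=O)OC` carries no formal charges; N3 keeps the methoxycarbonyl group, C2 the propyl chain and C4 the methyl group.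

These structures leave open questions. How high does the saddle point stand above the separated molecules, and how far does that number differ from one level of theory to another? The saddle point and the minima on both sides were optimised at B3LYP-D3(BJ)/def2-SVP in the gas phase, and every other level here is a single point on those geometries. Unless something else is named, an energy here is an electronic energy at B3LYP-D3(BJ)/def2-SVP in the gas phase and a barrier is counted from the separated molecules. The shifts come before the barriers themselves. Taking the single points one by one, in electronic energy in the gas phase, the change from B3LYP-D3(BJ)/def2-SVP to M06-2X/def2-TZVP//B3LYP-D3(BJ)/def2-SVP raises the barrier, counted from the separated molecules, by 9.9 kcal/mol. For the next single point, in electronic energy in the gas phase, the change from B3LYP-D3(BJ)/def2-SVP to PBE0-D3(BJ)/def2-TZVP//B3LYP-D3(BJ)/def2-SVP raises the barrier, counted from the separated molecules, by 3.7 kcal/mol. For the third, in electronic energy in the gas phase, the change from B3LYP-D3(BJ)/def2-SVP to ωB97X-D/def2-SVP//B3LYP-D3(BJ)/def2-SVP raises the barrier, counted from the separated molecules, by 4.9 kcal/mol. Level by level, how high is the saddle point itself? In the calculation, the barrier in electronic energy above the separated molecules in the gas phase, always with the saddle point and the minima on both sides as optimised at B3LYP-D3(BJ)/def2-SVP, comes to 13.2 kcal/mol at B3LYP-D3(BJ)/def2-SVP, 23.1 kcal/mol at M06-2X/def2-TZVP, 16.9 kcal/mol at PBE0-D3(BJ)/def2-TZVP and 18.1 kcal/mol at ωB97X-D/def2-SVP.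

A further question concerns the two ends of the step: how do the product and the separated reactants stand in energy at each level? The calculation assigns the step a -31.6 kcal/mol reaction energy in electronic energy between the separate, relaxed molecules of the two sides at B3LYP-D3(BJ)/def2-SVP in the gas phase. The three single points, in the same order, carry a -30.8 kcal/mol reaction energy in electronic energy between the separate, relaxed molecules of the two sides at M06-2X/def2-TZVP//B3LYP-D3(BJ)/def2-SVP in the gas phase, a -33.8 kcal/mol reaction energy in electronic energy between the separate, relaxed molecules of the two sides at PBE0-D3(BJ)/def2-TZVP//B3LYP-D3(BJ)/def2-SVP in the gas phase and a -38.2 kcal/mol reaction energy in electronic energy between the separate, relaxed molecules of the two sides at ωB97X-D/def2-SVP//B3LYP-D3(BJ)/def2-SVP in the gas phase.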